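A synthetic chemist reads the drawing first. At the reactant end of the path the atoms are still bonded as the left side of this scheme shows them: `C/[N+:8]([CH2-:4])=[CH:7]/[C:5](C)=[O:10].C[C:9]#[C:1]CC#N>>C[N:8]1[CH2:4][C:1](CC#N)=[C:9](C)[C@H:7]1[C:5](C)=[O:10]`. The step drawn here, read from left to right, is a 1,3-dipolar cycloaddition of an azomethine ylide to an alkyne.

Take the left-hand partner, `[CH2-:4]/[N+:8](C)=[CH:7]\[C:5](C)=[O:10]`. N8 carries a methyl group and a formal positive charge, and a double bond joins it to C7. C4 is a methylene end with a formal negative charge. C7 bears one hydrogen and the acetyl group, whose carbonyl carbon is C5 and whose oxygen is O10. The other partner, `C[C:9]#[C:1]CC#N`, has a triple bond between C9 and C1. C9 carries a methyl group, and C1 carries a methylene group that ends in the cyano group.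

Each end of the alkyne meets one end of the ylide, and two bonds form: C7-C9 and C4-C1. They close a five-membered ring of N8, C4, C1, C9 and C7, while C9-C1 drops to a double bond and N8-C7 to a single bond. The drawn product is `C[C:5](=[O:10])[C@@H:7]1[C:9](C)=[C:1](CC#N)[CH2:4][N:8]1C`. In it, N8 is neutral, C4 is a ring methylene group, and C7 is a stereocentre holding hydrogen, the acetyl group, N8 and C9. The cyano group keeps its bonds as drawn on both sides.

Now for numbers. The setting, unless another is named: electronic energy, B3LYP-D3(BJ)/def2-SVP, the gas phase, with a barrier measured from the complex of the two partners. By bond order is meant the Wiberg bond order in the IAO basis, by charge the IAO charge. Along the path the bonds change in one stage.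

Where does the transition state lie? The transition state lies at 31% of the stretch of the path in which the bonds change. The atoms to watch there are C7 and C9, and C4 and C1. 31% of the way along the stretch of the path in which the bonds change, the electronic energy at B3LYP-D3(BJ)/def2-SVP in the gas phase lies 13.6 kcal/mol above the complex of the two partners; C7-C9 measures 2.55 Å (bond order 0.19), C4-C1 measures 2.25 Å (0.30).

How high is the climb to this point? The calculation gives a 13.6 kcal/mol barrier in electronic energy above the complex of the two partners at B3LYP-D3(BJ)/def2-SVP in the gas phase. Beside it stands a 14.7 kcal/mol barrier in electronic energy above the complex of the two partners at ωB97M-V/def2-TZVP//B3LYP-D3(BJ)/def2-SVP in the gas phase.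

How far have the bonds come at the transition state? Judged by how far the bond changes have come at the transition state, 24% on average (under 40% early, over 60% late), the transition state is early; the per cent of the stretch says where it lies on the way, which is another measure.

Now return to the same pairs of atoms, C7 with C9 and C4 with C1, towards the close of the stretch. 96% of the way along the stretch of the path in which the bonds change, the electronic energy at B3LYP-D3(BJ)/def2-SVP in the gas phase lies 38.6 kcal/mol below the complex of the two partners; C7-C9 measures 1.65 Å (bond order 0.89), C4-C1 measures 1.54 Å (0.97). The point at 96% of that stretch is not the path's end: its energy stands 19.3 kcal/mol above the minimum at the product end of the path. The step has a reaction energy of -57.9 kcal/mol in electronic energy between the minima at the two ends of the path at B3LYP-D3(BJ)/def2-SVP in the gas phase.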